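Stand with me at the reactant end of the path and read what you have on the board: `C[C:4]([O:9][C@@H:7](c1ccc(F)cc1)[CH:6]=[CH2:2])=[CH2:3]>>C[C:4](=[O:9])[CH2:3][CH2:2]/[CH:6]=[CH:7]/c1ccc(F)cc1`. The step drawn here, read from left to right, is a Claisen-type [3,3]-sigmatropic rearrangement of an allyl vinyl or allyl aryl ether, sulfide or amine.

Go through the left side atom by atom; you can do this from the drawing alone. O9 is bonded to two carbons. One of them is C4, which carries a methyl group and has a double bond to the methylene end C3. The other is C7, which bears a hydrogen and a ring with a fluorine on it, and which is joined to C6. C6 in turn has a double bond to the methylene end C2.

What does the right side ask of these atoms? C3 and C2 are now joined, so C3-C2 forms. O9 has parted from C7, so O9-C7 breaks. The rest of the drawing shifts with them: C4-O9 rises to a double bond, C7-C6 rises to a double bond, C3-C4 drops to a single bond, and C6-C2 drops to a single bond. Follow the chain from C3 through C4, O9, C7 and C6 to C2 and you have six atoms. At the transition state the calculation has them in a ring, and the ring is a boat.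

Now the numbers need a setting. The setting, unless another is named: electronic energy, B3LYP-D3(BJ)/def2-SVP, the gas phase, with a barrier measured from the minimum at the reactant end of the path. Also, the charges are IAO charges and the bond orders are of Wiberg's kind, in the IAO basis.

Keep your eye on C3-C2 and O9-C7 from here on. The point at 3% of the stretch of the path in which the bonds change has an electronic energy at B3LYP-D3(BJ)/def2-SVP in the gas phase of 14.2 kcal/mol above the minimum at the reactant end of the path, with 2.96 Å for C3-C2 (bond order 0.02), 1.49 Å for O9-C7 (0.85).

Where, for C3-C2 and O9-C7, does the transition state lie? 40% of the stretch of the path in which the bonds change lies before the transition state. How high does the path climb there? In the calculation the climb comes to a barrier of 24.8 kcal/mol above the minimum at the reactant end of the path, in electronic energy at B3LYP-D3(BJ)/def2-SVP in the gas phase. Beside it stands a barrier of 32.2 kcal/mol above the minimum at the reactant end of the path, in electronic energy at ωB97M-V/def2-TZVP//B3LYP-D3(BJ)/def2-SVP in the gas phase.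

How far have C3-C2 and O9-C7 moved at that place? At the transition state the two forming and breaking bonds stand, on average, at 40% of their change in bond order; under 40% counts as early and over 60% as late, so it is central; the per cent of the stretch measures something else, the place on the way.

And do C3-C2 and O9-C7 change together or one after the other? Along the path C3-C2 lags behind O9-C7. Along the path the bonds change in one stage. Where do O9-C7 and C3-C2 each reach the midpoint of their change? O9-C7 has made half of its change by 34% of the stretch of the path in which the bonds change, and C3-C2 has made half of its change by 63% of that stretch.

Take C3-C2 and O9-C7 once more. The point at 50% of the stretch of the path in which the bonds change has an electronic energy at B3LYP-D3(BJ)/def2-SVP in the gas phase of 24.0 kcal/mol above the minimum at the reactant end of the path, with 2.48 Å for C3-C2 (bond order 0.32), 2.11 Å for O9-C7 (0.26). The point at 50% of that stretch is not the path's end: its energy stands 48.3 kcal/mol above the minimum at the product end of the path. The calculation gives a reaction energy that comes to -24.3 kcal/mol between the minima at the two ends of the path, in electronic energy at B3LYP-D3(BJ)/def2-SVP in the gas phase.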